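Same starting structures on both paths: `C[C:2]#[N+:9][CH2-:8]` and `C[C:6](C)=[CH:5]CC#N`. What differs is which end meets which end.

Reading the labels off the drawing: in the three-atom partner, C2 carries a methyl group and N9 links it to C8, a methylene end. N9 is drawn with the positive charge, C8 with the negative one. In the other molecule the double bond runs between C6 and C5. C6 carries two methyl groups; C5 carries one hydrogen and the arm that ends in the cyano group.

Each end of the three-atom partner has to meet one carbon of that double bond, and there are two ways to pair them. Path one is `C[C:2]#[N+:9][CH2-:8].C[C:6](C)=[CH:5]CC#N>>C[C:2]1=[N:9][CH2:8][C:6](C)(C)[C@H:5]1CC#N`. There C2-C5 forms and C8-C6 forms, so the methyl-bearing C2 goes to the carbon without the two methyl groups and the methylene end goes to the dimethyl carbon. Path two is `C[C:2]#[N+:9][CH2-:8].C[C:6](C)=[CH:5]CC#N>>C[C:2]1=[N:9][CH2:8][C@H:5](CC#N)[C:6]1(C)C`. There C2-C6 forms and C8-C5 forms: the pairing is swapped. Each path makes two new carbon-carbon bonds, and in each the bond between C5 and C6 drops to a single bond and the triple bond between C2 and N9 drops to a double bond.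

Both products, `CC1=NCC(C)(C)[C@H]1CC#N` and `CC1=NC[C@H](CC#N)C1(C)C`, hold a five-membered ring with one nitrogen in it. They differ in the neighbours of the dimethyl carbon: in the product of path one it is bonded to the ring methylene, and in the product of path two it is bonded to the ring carbon with the lone methyl group.

So the open questions are these. How far apart are the reacting ends at each transition state? How high is each barrier? Do the two barriers lie far enough apart to name one path? And how do the two transition states compare inside?

Start with path one and its two forming distances: C2-C5 at the transition state of the methyl-bearing carbon at less substituted carbon path, 2.44 Å, and C8-C6, 2.44 Å, are about the same. Now the other pairing: C2-C6 at the transition state of the methyl-bearing carbon at more substituted carbon path, 2.33 Å, is shorter than C8-C5, 2.57 Å.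

Now the heights. Unless something else is named, barriers are counted from the separated molecules and given in electronic energy, in the gas phase, at ωB97M-V/def2-TZVP//B3LYP-D3(BJ)/def2-SVP. Placed side by side, the barrier in electronic energy above the separated molecules at ωB97M-V/def2-TZVP//B3LYP-D3(BJ)/def2-SVP in the gas phase on the methyl-bearing carbon at less substituted carbon path, 7.1 kcal/mol, and that on the methyl-bearing carbon at more substituted carbon path, 6.4 kcal/mol, are about the same. How far apart are they exactly? The barrier in electronic energy above the separated molecules at ωB97M-V/def2-TZVP//B3LYP-D3(BJ)/def2-SVP in the gas phase of the methyl-bearing carbon at more substituted carbon path and that of the methyl-bearing carbon at less substituted carbon path lie 0.7 kcal/mol apart, which counts as about the same. The verdict from the calculation: the methyl-bearing carbon at more substituted carbon path and the methyl-bearing carbon at less substituted carbon path lie too close to name a winner.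

Next, the transition states themselves. By bond order is meant the Wiberg bond order in the IAO basis, at B3LYP-D3(BJ)/def2-SVP. Where on the way from the starting structures to the rings do they stand? The transition state is early in both paths.

Inside path one, which of the two new bonds has come further? At the transition state of the methyl-bearing carbon at less substituted carbon path, C8-C6 and C2-C5 are about equally far along. Same question inside path two: at the transition state of the methyl-bearing carbon at more substituted carbon path, C2-C6 and C8-C5 are about equally far along. Comparing the two paths on progress, the two paths are about the same in the mean share of their change in bond order that the two forming bonds have made and the synchronicity, all at the transition state. What stays different is the pairing as drawn, C2 on C5 with C8 on C6 in one path and C2 on C6 with C8 on C5 in the other, along with the distances that go with each.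

Then the products. How do the two reaction energies compare? The reaction energy in electronic energy between the separate, relaxed molecules of the two sides at ωB97M-V/def2-TZVP//B3LYP-D3(BJ)/def2-SVP in the gas phase on the methyl-bearing carbon at less substituted carbon path, -77.3 kcal/mol, and that on the methyl-bearing carbon at more substituted carbon path, -78.1 kcal/mol, are about the same.

Last, the barrier comparison once more, at the level used for the geometries: the barrier in electronic energy above the separated molecules at B3LYP-D3(BJ)/def2-SVP in the gas phase on the methyl-bearing carbon at less substituted carbon path, 3.8 kcal/mol, and that on the methyl-bearing carbon at more substituted carbon path, 3.3 kcal/mol, are about the same.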